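Bonds to make and break, read off `Clc1ccc([C:8]2=[C:9](Cl)[C@H:1]3CC[C@@H:2]2[C:6]3=[O:3])cc1>>[O+:3]#[C-:6].Clc1ccc([C:8]2=[CH:2]CC[CH:1]=[C:9]2Cl)cc1`: C1-C6 and C2-C6 break, and no pair of atoms that stood apart on the left gets a new bond on the right.

The step drawn here, read from left to right, is a cheletropic loss of carbon monoxide from a cyclic ketone to a diene.

Note to self on the left side: the reactant is a single bicyclic molecule with seven ring carbons, made of two bridgehead carbons joined by three bridges. C1 and C2 are the bridgeheads, and each carries one hydrogen. The one-carbon bridge is C6, the carbonyl carbon, double-bonded to O3. One two-carbon bridge is a pair of methylene groups. The other two-carbon bridge is the ring alkene C9-C8, with C9 attached to C1 and C8 attached to C2. C9 carries a chlorine. C8 carries a phenyl ring, which has its own chlorine para to the point of attachment.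

Right side: two separate molecules. One is carbon monoxide, where C6-O3 is drawn as a triple bond, with a formal plus charge on O3 and a formal minus charge on C6. The other is the diene, a six-membered carbon ring with two conjugated double bonds. In the diene, C1-C9 rises to a double bond, C8-C2 rises to a double bond, and C9-C8 drops to a single bond. C1 and C2 are the ends of the diene unit, and C9 and C8 are its inner carbons.

The comparison is of electronic energies in the gas phase; the two levels differ in how the energy is computed, not in the structures: the geometries are those of B3LYP-D3(BJ)/def2-SVP; each reaction energy is taken between the separate, relaxed molecules of the two sides.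

This step's reaction energy is 9.5 kcal/mol at B3LYP/def2-SVP and 13.7 kcal/mol at B3LYP-D3(BJ)/def2-SVP; that is a shift of +4.2 kcal/mol.

For this class (454 counted steps), the shift has a median of +3.7 kcal/mol, eight of ten from +2.7 kcal/mol to +4.2 kcal/mol; this step is among those counted and lies at the upper end of that span.

As to a further step of the class, the reaction energy at B3LYP-D3(BJ)/def2-SVP is estimated as the one at B3LYP/def2-SVP plus 3.7 kcal/mol; 1.0 kcal/mol is the margin, as far as that span reaches from the median; the margin tells how well the one level can stand in for the other in this class, not how accurate either is.

On this step: 9.5 kcal/mol plus 3.7 kcal/mol gives 13.2 kcal/mol, where B3LYP-D3(BJ)/def2-SVP gives 13.7 kcal/mol; the two values lie 0.5 kcal/mol apart, inside the margin. This step's reaction energy is better taken from ωB97M-V/def2-TZVP, which on the same geometries gives +9.2 kcal/mol.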